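`N#CCS[C:9]([O:2][CH2:6][CH:8]=[CH2:7])=[S:5]`

S5-C7 has to form and O2-C6 has to break in `N#CCS[C:9]([O:2][CH2:6][CH:8]=[CH2:7])=[S:5]>>N#CCS[C:9](=[O:2])[S:5][CH2:7][CH:8]=[CH2:6]`. Read the atoms one by one, and take nothing in the drawing on trust. On the left, C9 carries three neighbours: O2, S5 and a second sulfur that bears the cyanomethyl group. O2 holds the allyl chain at C6, and that chain runs on through C8 to C7, its alkene end. On the right the same chain hangs from S5 by C7, and C6 stands at the alkene end. So the chain is joined by its opposite end, on the other heteroatom. The drawing demands more as well: S5-C9 drops to a single bond, C9-O2 rises to a double bond, C8-C7 drops to a single bond and C6-C8 rises to a double bond. The second sulfur and the cyanomethyl group stay as drawn on both sides. The step drawn here, read from left to right, is a concerted [3,3] rearrangement of an O-allylic thiono compound to the S-allylic thiolo compound. The reacting atoms O2, C9, S5, C7, C8 and C6 form a ring of six atoms at the transition state, and the calculation finds it a chair.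

Every number needs its terms, and these come next. What follows is electronic energy at B3LYP-D3(BJ)/def2-SVP in the gas phase wherever nothing else is named, with each barrier counted from the minimum at the reactant end of the path. Bond orders are Wiberg bond orders in the IAO basis and charges are IAO charges.

Now the path itself. What are S5-C7 and O2-C6 on the climb, in length and in bond order? 1% of the way along the stretch of the path in which the bonds change the electronic energy at B3LYP-D3(BJ)/def2-SVP in the gas phase lies 14.1 kcal/mol above the minimum at the reactant end of the path; S5-C7 measures 2.95 Å (bond order 0.04), O2-C6 measures 1.51 Å (0.82). Where, along that stretch, does the transition state lie? 30% of the stretch of the path in which the bonds change lies before the transition state. How high is it, counted twice over? In the calculation the climb comes out as a barrier of 21.5 kcal/mol above the minimum at the reactant end of the path, in electronic energy at B3LYP-D3(BJ)/def2-SVP in the gas phase. Beside it stands a barrier of 26.1 kcal/mol above the minimum at the reactant end of the path, in electronic energy at ωB97M-V/def2-TZVP//B3LYP-D3(BJ)/def2-SVP in the gas phase.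

At that saddle point, which of O2-C6 and S5-C7 has moved further? O2-C6 is further along than S5-C7 at the transition state. Early or late, by the bond orders? At the transition state the two forming and breaking bonds stand, on average, at 37% of their change in bond order; under 40% counts as early and over 60% as late, so it is early; the per cent of the stretch measures something else, the place on the way. Do the two bonds change together, or one after the other? Along the path S5-C7 lags behind O2-C6. Along the path the bonds change in one stage. And by what point on the stretch has each bond got through the middle of its change? O2-C6 has made half of its change by 29% of the stretch of the path in which the bonds change, and S5-C7 has made half of its change by 53% of that stretch.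

And at the far side of the stretch: how do S5-C7 and O2-C6 stand there? 98% of the way along the stretch of the path in which the bonds change the electronic energy at B3LYP-D3(BJ)/def2-SVP in the gas phase lies 2.4 kcal/mol below the minimum at the reactant end of the path; S5-C7 measures 1.96 Å (bond order 0.88), O2-C6 measures 2.62 Å (0.02). At 98% of that stretch the path is not yet at its end: the energy there lies 8.5 kcal/mol above the minimum at the product end of the path. The calculation gives a reaction energy between the minima at the two ends of the path, in electronic energy at B3LYP-D3(BJ)/def2-SVP in the gas phase that comes to -10.9 kcal/mol.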